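Which bonds have to be made and broken in `CCC[c:6]1[n:9][n:10][cH:2][n:8][n:7]1.C[C:4]#[CH:5]>>CCC[C@:6]12[N:9]=[N:10][C@H:2]([N:8]=[N:7]1)[CH:5]=[C:4]2C`? The step drawn here, read from left to right, is a Diels-Alder reaction of an azine with an alkyne. C6-C4 and C2-C5 are the two bonds that have to be made, each new on the product side, and no connection between two atoms is gone there. The azine is a six-membered ring of four nitrogen atoms and two carbon atoms with a propyl group on one carbon, and the alkyne is propyne. The ring of the azine runs C6, N9, N10, C2, N8, N7 and back to C6. C6 carries the propyl group and C2 a hydrogen. C4 carries the methyl group and C5 a hydrogen, and C4-C5 is the triple bond of the alkyne. In the product C4-C5 drops to a double bond. N7-N8 rises to a double bond, and N9-N10 rises to a double bond. C6-N7, C6-N9, N8-C2 and N10-C2 each drop to a single bond. The product is bicyclic, with C6 and C2 as bridgeheads linked by three bridges of two atoms each. A reaction energy is the difference between the separate, relaxed molecules of the two sides; the two levels differ in how the energy is computed, not in the structures: the geometries are those of B3LYP-D3(BJ)/def2-SVP; the comparison is of electronic energies in the gas phase. For this step the calculation gives a reaction energy of -39.0 kcal/mol at B3LYP-D3(BJ)/def2-SVP and of -33.6 kcal/mol at B3LYP-D3(BJ)/def2-TZVP; that is a shift of +5.4 kcal/mol. Among the 182 steps counted for this class, the median shift is +5.2 kcal/mol and eight of ten fall between +4.1 kcal/mol and +6.1 kcal/mol; among those counted, this step lies inside that span. For a further step in this class, the estimate of the reaction energy at B3LYP-D3(BJ)/def2-TZVP is the value at B3LYP-D3(BJ)/def2-SVP plus 5.2 kcal/mol, give or take 1.1 kcal/mol, that span's farthest reach from its median; such a margin covers the move from one level to the other and says nothing of the error left at the second. Worked on this step, -39.0 kcal/mol plus 5.2 kcal/mol makes -33.8 kcal/mol, against -33.6 kcal/mol at B3LYP-D3(BJ)/def2-TZVP, 0.2 kcal/mol away, inside the margin; if the 5.2 kcal/mol is left out, the gap comes to 5.4 kcal/mol.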